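Which bonds change in the step `C[CH:8]=[C:9]=O.C[CH:6]=[C:5]=O>>C[C@H:8]1[C:9](=O)[C@H:6](C)[C:5]1=O`, and how high is its barrier? A methyl group and a hydrogen sit on each of C8 and C6; C8 is double-bonded to C9 and C6 to C5, and C9 and C5 each carry a doubly bonded oxygen. As drawn, from left to right, this step is a [2+2] cycloaddition of two ketenes to a cyclobutane-1,3-dione. The two molecules are the same ketene, and the labels tell them apart. Two bonds form, C8-C5 and C9-C6, each between the two molecules. C8-C9 drops to a single bond, and C6-C5 drops to a single bond. The product is a ring of four carbons in the order C8, C9, C6, C5, with the carbonyl carbons C9 and C5 opposite each other and a stereocentre at each of C8 and C6. Barriers are heights above the separated molecules; nothing was optimised in a solvent model: the gas-phase geometries are kept, and the energy in such a model is computed on them as they are; one level serves throughout, B3LYP-D3(BJ)/def2-SVP, and the energies are electronic. In the gas phase this step's barrier is 14.5 kcal/mol; in a conductor-like polarizable continuum model of toluene it is 11.4 kcal/mol; the shift with the change of medium is -3.1 kcal/mol. Among the steps counted for the class, 51 in all, the shifts centre on a median of -2.5 kcal/mol, with eight of ten inside -3.5 kcal/mol to -1.7 kcal/mol; this step is one of the counted; it lies within that span. Should a further step of the class come up, the estimate of the barrier in the conductor-like model of toluene is the value in the gas phase less 2.5 kcal/mol, the margin being 1.0 kcal/mol, the span's greatest distance from the median; such a margin leaves the continuum model's own error aside. Worked through for this step, 14.5 kcal/mol less 2.5 kcal/mol equals 12.0 kcal/mol; in the conductor-like model of toluene the calculation finds 11.4 kcal/mol, a distance of 0.6 kcal/mol, inside the margin; without the 2.5 kcal/mol of the rule the gap is 3.1 kcal/mol.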